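`C[Si](C)(C)[c:4]1[cH:1][cH:6]o[cH:9]1.FC[CH:5]=[O:7]`

One position changes in this series, the group on C4 of the furan ring, and four groups go there: trimethylsilyl, bromo, phenyl and methoxy. The partner stays the same every time, the small fluorinated aldehyde `O=CCF`. Drawn for the trimethylsilyl member with the reacting atoms numbered, the reaction is `C[Si](C)(C)[c:4]1[cH:1][cH:6]o[cH:9]1.FC[CH:5]=[O:7]>>C[Si](C)(C)[C:4]1=[CH:1][C@@H:6]2O[C@H:9]1[O:7][C@@H:5]2CF`.

Start with what all four share. Two new bonds form, C6-C5 and C9-O7. The aldehyde carbon C5 joins C6 of the furan, and the aldehyde oxygen O7 joins C9, the ring carbon on the other side of the furan oxygen. The aldehyde double bond C5-O7 drops to a single bond. Inside the furan, C6-C1 and C4-C9 each drop to a single bond, and C1-C4 rises to a double bond. At the transition state the reacting atoms form a ring of six atoms: C1, C4, C9, O7, C5 and C6. The product for the trimethylsilyl member is `C[Si](C)(C)[C:4]1=[CH:1][C@@H:6]2O[C@H:9]1[O:7][C@@H:5]2CF`. Reading that drawing, C6 and C9 end up as bridgeheads, held together by three links: the old furan oxygen, the pair C1 and C4, and the new pair C5 and O7. Anyone planning to make such a bridged ring system starts from a substituted furan and has to pick the group.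

Now the differences. They all sit on C4. That carbon takes neither of the two new bonds. It is bonded directly to C9, and in the product it stands on the ring double bond, still carrying its group. The other three furans are `Br[c:4]1[cH:1][cH:6]o[cH:9]1`, `c1ccc(-[c:4]2[cH:1][cH:6]o[cH:9]2)cc1` and `CO[c:4]1[cH:1][cH:6]o[cH:9]1`. Sorted by the atom attached to C4, the four are all different: silicon in the trimethylsilyl member, bromine in the bromo member, a ring carbon in the phenyl member and oxygen in the methoxy member. Sorted by build, bromo is a lone atom and the other three are groups of several atoms.

That leaves plain questions for the chemist choosing a furan. How high is the barrier with each group? Which other quantity changes from member to member alongside it: the energy of the whole reaction, the charge near the group, or how evenly the two new bonds come in?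

Energies come next, and the level is ωB97M-V/def2-TZVP//B3LYP-D3(BJ)/def2-SVP in the gas phase, the energies are given in electronic energy and a barrier is counted from the separated molecules, unless something else is named. Take trimethylsilyl and bromo as the opening pair. The barrier in electronic energy above the separated molecules at ωB97M-V/def2-TZVP//B3LYP-D3(BJ)/def2-SVP in the gas phase for the bromo member, 21.2 kcal/mol, is higher than that for the trimethylsilyl member, 19.9 kcal/mol. Phenyl and methoxy make the second pair, and the barrier in electronic energy above the separated molecules at ωB97M-V/def2-TZVP//B3LYP-D3(BJ)/def2-SVP in the gas phase for the phenyl member, 19.4 kcal/mol, is lower than that for the methoxy member, 20.7 kcal/mol. Over the four groups the calculation has a range of 1.8 kcal/mol between the lowest and the highest value of the barrier in electronic energy above the separated molecules at ωB97M-V/def2-TZVP//B3LYP-D3(BJ)/def2-SVP in the gas phase in the series.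

Beside those barriers goes the energy of the whole reaction, product against starting materials. In rising order of the reaction energy in electronic energy between the separate, relaxed molecules of the two sides at ωB97M-V/def2-TZVP//B3LYP-D3(BJ)/def2-SVP in the gas phase: the methoxy member, -6.5 kcal/mol; the phenyl member, -2.9 kcal/mol, and the bromo member, -2.6 kcal/mol, about the same; the trimethylsilyl member, -1.3 kcal/mol.

The transition state itself is the next place to look, and for what stands there, charges are IAO charges and bond orders are Wiberg bond orders in the IAO basis, at B3LYP-D3(BJ)/def2-SVP. C9 is bonded to C4, the carbon that carries the group. C9 is also the atom that O7 joins. What charge does C9 carry at the transition state? In rising order of the charge on C9 at the transition state: the methoxy member, 0.13 e; the bromo member, 0.18 e, and the phenyl member, 0.18 e, and the trimethylsilyl member, 0.19 e, about the same.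

O7, the other atom of that new bond, carries a charge of -0.50 e on O7 at the transition state of the trimethylsilyl member and a charge of -0.48 e on O7 at the transition state of the bromo member. In the remaining pair, O7 carries a charge of -0.50 e on O7 at the transition state of the phenyl member and a charge of -0.50 e on O7 at the transition state of the methoxy member.

Where on the path does the transition state stand? The transition state is central in all four members. How far have the two new bonds come at that point? On average the two forming bonds stand at 53% of their change in bond order at the transition state of the trimethylsilyl member, and on average the two forming bonds stand at 51% of their change in bond order at the transition state of the bromo member. On average the two forming bonds stand at 52% of their change in bond order at the transition state of the phenyl member, and on average the two forming bonds stand at 52% of their change in bond order at the transition state of the methoxy member.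

Evenness gets a number of its own, the synchronicity. The optimised structures give a synchronicity of 0.77 at the transition state of the trimethylsilyl member and a synchronicity of 0.80 at the transition state of the bromo member. For the remaining pair they give a synchronicity of 0.79 at the transition state of the phenyl member and a synchronicity of 0.76 at the transition state of the methoxy member.

Which new bond has come further, C6-C5 or C9-O7? At the transition state of the trimethylsilyl member, C6-C5 is further along than C9-O7, and at the transition state of the methoxy member, C6-C5 is further along than C9-O7.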